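Read from `C1COC([C@@H:4]2[CH:2]=[CH:7][CH:5]=[CH:6]2)O1>>C1COC([C:4]2=[CH:2][CH:7]=[CH:5][CH2:6]2)O1`, the bond to be made is H4-C6 and the bond to be broken is H4-C4. The step drawn here, read from left to right, is a [1,5]-sigmatropic hydrogen shift. The reactant `[CH:7]1=[CH:2][CH:4](C2OCCO2)[CH:6]=[CH:5]1` is a cyclopentadiene with one substituent, and its five-membered carbocycle runs C4, C2, C7, C5, C6 and back to C4. Of these ring atoms, C4 is the saturated one: it carries H4, the acetal carbon of a dioxolane ring, and single bonds to its ring neighbours C2 and C6. The other four ring carbons each carry one hydrogen and are paired in the two ring double bonds, C2-C7 and C5-C6, with the single bond C7-C5 between them. The dioxolane is a second five-membered ring, made of the acetal carbon, two oxygen atoms and two methylene carbons; its atoms carry no labels, and none of its bonds is among those that change. H4 starts on C4 and ends on C6, and these two atoms are ring neighbours. Four ring bonds change their order in the same step. C4-C2 rises to a double bond, and C7-C5 rises to a double bond; C2-C7 drops to a single bond, and C5-C6 drops to a single bond. The product `[CH:7]1=[CH:5][CH2:6][C:4](C2OCCO2)=[CH:2]1` is again a cyclopentadiene with one substituent. New in it are the methylene carbon C6, which bears the former H4 and a second hydrogen, and the doubly bonded C4, which now bears the acetal carbon and no hydrogen. In this class one molecule passes through the saddle point; level, geometries and harmonic frequencies: B3LYP-D3(BJ)/def2-SVP; an ideal gas, 298.15 K, 1 atm; barriers count from the reactant at its lowest located minimum. A Gibbs free energy of activation adds to the electronic barrier the changes in zero-point energy, thermal enthalpy and, times minus the temperature, entropy. A correction of -2.1 kcal/mol leads from 26.4 kcal/mol in electronic energy to 24.3 kcal/mol in free energy. 610 reactions counted for the class: a median correction of -1.9 kcal/mol, four in five between -2.9 kcal/mol and -1.1 kcal/mol; here it lies inside that range. A margin of 1.0 kcal/mol around the electronic barrier less 1.9 kcal/mol took in at least four in five of these reactions: keep it for a further reaction. What the median correction gives here, 24.5 kcal/mol, misses the computed 24.3 kcal/mol by 0.2 kcal/mol: inside the margin.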